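The bonds that have to change in `O=[S:1]1(=O)[CH2:7][CH:10]=[CH:4][C:6](c2cccnc2)=[CH:8][CH2:9]1>>O=[S:1]=O.c1cncc(/[C:6](=[CH:4]/[CH:10]=[CH2:7])[CH:8]=[CH2:9])c1` are C7-S1 and C9-S1, and both break. As drawn, from left to right, this step is a cheletropic loss of sulfur dioxide from a 2,7-dihydrothiepine 1,1-dioxide to a hexa-1,3,5-triene whose middle double bond is cis along the chain. The reactant `O=[S:1]1(=O)[CH2:7][CH:10]=[CH:4][C:6](c2cccnc2)=[CH:8][CH2:9]1` is a seven-membered ring of one sulfur and six carbon atoms. S1 carries two oxygen atoms, each drawn with a double bond, and its two ring bonds run to the methylene carbons C7 and C9. From C7 the chain passes through C10, C4, C6 and C8 to C9, with one double bond between C10 and C4 and another between C6 and C8. C10, C4 and C8 each carry one hydrogen atom. C6 carries none; it bears a pyridine ring, joined through a ring carbon that is separated from the ring nitrogen by one further carbon atom. The two breaking bonds differ as drawn: C9 stands two bonds from C6, and C7 stands three bonds from it. Loss of S1 with its two oxygen atoms gives `O=S=O` and opens the ring to `[CH2:7]=[CH:10]/[CH:4]=[C:6](\[CH:8]=[CH2:9])c1cccnc1`, in which C7 and C9 are methylene ends. C7-C10 rises to a double bond, C4-C6 rises to a double bond and C8-C9 rises to a double bond, while C10-C4 drops to a single bond and C6-C8 drops to a single bond. Electronic energies in the gas phase, barriers from the reactant at its lowest located minimum; both levels on geometries from B3LYP-D3(BJ)/def2-SVP. Between M06-2X/def2-TZVP and ωB97M-V/def2-TZVP this step's barrier moves by +2.8 kcal/mol: from 34.4 kcal/mol to 37.2 kcal/mol. Computed alike, 137 steps of its class show a median move of +2.7 kcal/mol; eight of ten moves range from +2.5 kcal/mol to +3.0 kcal/mol: this step lies inside that span. The barrier at ωB97M-V/def2-TZVP of a next step computed alike is estimated by its barrier at M06-2X/def2-TZVP with the class's median added, give or take 0.3 kcal/mol: no fewer than eight of ten counted steps lay within the allowance. This step's own barriers, 34.4 kcal/mol at M06-2X/def2-TZVP and 37.2 kcal/mol at ωB97M-V/def2-TZVP, differ by 2.8 kcal/mol; the class's median added gives a sum of 37.1 kcal/mol, 0.1 kcal/mol away: within the allowance. This step is one of the 137 steps counted.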